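I start with the drawing: `CC(=O)O[CH2:7][C:3]1([Se@@:1](C)=[O:8])CCCC1>>CC(=O)O[CH:7]=[C:3]1CCCC1.C[Se:1][OH:8]`. C3 is a ring carbon, and it carries the selenium atom Se1. Se1 carries a methyl group and the oxygen O8, and the selenium-oxygen bond is drawn double. Next to C3 sits C7, a methylene carbon. C7 carries the oxygen of an acetate ester group, and one of its two hydrogens is H7. The ring holds five carbons. Its other members are plain methylene groups.

Now the right side. I find two molecules there, `CC(=O)O[CH:7]=[C:3]1CCCC1` and `C[Se:1][OH:8]`. The first keeps the ester group on C7, and C7 is doubly bonded to C3. The second has the methyl group and O8 on Se1, and the former H7 on O8. I walk the chain of atoms on the left: O8, Se1, C3, C7, H7. On the right, the former H7 is bonded to O8, the other end of that chain. Now I can name the changes. H7-O8 forms. H7-C7 breaks. C3-Se1 breaks. C7-C3 rises to a double bond, and Se1-O8 drops to a single bond.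

As drawn, from left to right, this step is a selenoxide syn elimination.

I fix my terms before any number: energies are given in electronic energy at B3LYP-D3(BJ)/def2-SVP in the gas phase and a barrier is counted from the minimum at the reactant end of the path, unless something else is named. For the bonds, the bond orders are of Wiberg's kind, in the IAO basis and the charges are IAO charges. Along the path the bonds change in one stage.

Three things are open to me now: the place of the transition state, its height, and the progress of the bonds there. I take them one at a time.

Where does the transition state lie? The transition state comes at 67% of the stretch of the path in which the bonds change. I look at H7-O8, H7-C7 and C3-Se1 at that place: the point at 67% of the stretch of the path in which the bonds change has an electronic energy at B3LYP-D3(BJ)/def2-SVP in the gas phase of 17.5 kcal/mol above the minimum at the reactant end of the path, with 1.30 Å for H7-O8 (bond order 0.38), 1.30 Å for H7-C7 (0.52), 2.60 Å for C3-Se1 (0.40).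

How high is the climb? The calculation gives a 17.5 kcal/mol barrier in electronic energy above the minimum at the reactant end of the path at B3LYP-D3(BJ)/def2-SVP in the gas phase. Right beside it stands a 27.1 kcal/mol barrier in electronic energy above the minimum at the reactant end of the path at ωB97M-V/def2-TZVP//B3LYP-D3(BJ)/def2-SVP in the gas phase.

How far have the bonds moved at the transition state? The three forming and breaking bonds have made 47% of their change in bond order at the transition state, on average: by that measure (under 40% early, over 60% late) it is central; where it lies on the way, in per cent of the stretch, is another measure.

Then I check H7-O8, H7-C7 and C3-Se1 once more: the point at 97% of the stretch of the path in which the bonds change has an electronic energy at B3LYP-D3(BJ)/def2-SVP in the gas phase of 2.2 kcal/mol above the minimum at the reactant end of the path, with 0.98 Å for H7-O8 (bond order 0.80), 1.87 Å for H7-C7 (0.07), 2.82 Å for C3-Se1 (0.09).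

The point at 97% of that stretch is not the path's end: its energy stands 13.3 kcal/mol above the minimum at the product end of the path. The step as a whole has a reaction energy that comes to -11.1 kcal/mol in electronic energy between the minima at the two ends of the path at B3LYP-D3(BJ)/def2-SVP in the gas phase.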